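In `CO[CH:9]=[C:8]=O.CC(C)[C:4](C)=[C:2]=O>>CO[C@H:9]1[C:8](=O)[C@:4](C)(C(C)C)[C:2]1=O`, two new bonds have to be made, C9-C2 and C8-C4. C9-C8 drops to a single bond, and C4-C2 drops to a single bond. The step drawn here, read from left to right, is a [2+2] cycloaddition of two ketenes to a cyclobutane-1,3-dione.

On the left, C9 carries a hydrogen and the methoxy group, while C4 carries a methyl group and the isopropyl group. C8 and C2 are the middle carbons of the two ketenes, and each keeps its oxygen as a carbonyl group in the product. The product is a four-membered ring with its two carbonyl groups across from each other. Going round it, the atoms run C9, C8, C4, C2.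

A synthetic chemist wants two things from this pair of molecules. How high is the climb to the saddle point, and how much energy comes out on the way to the ring? A further question stands beside those: how far do these numbers differ from one level of theory to another?

The saddle point and the minima on both sides were optimised at B3LYP-D3(BJ)/def2-SVP in the gas phase. All the other levels here are single points on those geometries.

To fix the terms, energies are given in electronic energy at B3LYP-D3(BJ)/def2-SVP in the gas phase, unless something else is named, and a barrier is counted from the separated molecules. For the climb, the calculation finds a 12.9 kcal/mol barrier in electronic energy above the separated molecules at B3LYP-D3(BJ)/def2-SVP in the gas phase. The step as a whole, two ketenes in and one ring out, carries a reaction energy in electronic energy between the separate, relaxed molecules of the two sides at B3LYP-D3(BJ)/def2-SVP in the gas phase that comes to -36.5 kcal/mol.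

Now for the first of the single points. Here the climb to the saddle point comes out as a 20.3 kcal/mol barrier in electronic energy above the separated molecules at B3LYP/6-31G(d)//B3LYP-D3(BJ)/def2-SVP in the gas phase. Set against B3LYP-D3(BJ)/def2-SVP, B3LYP/6-31G(d)//B3LYP-D3(BJ)/def2-SVP raises the barrier, counted from the separated molecules, by 7.3 kcal/mol, both in electronic energy in the gas phase. The whole step then shows a reaction energy in electronic energy between the separate, relaxed molecules of the two sides at B3LYP/6-31G(d)//B3LYP-D3(BJ)/def2-SVP in the gas phase that comes to -29.8 kcal/mol.

After that comes a further single point on the same geometries. The saddle point now stands at a 10.6 kcal/mol barrier in electronic energy above the separated molecules at PBE0-D3(BJ)/def2-SVP//B3LYP-D3(BJ)/def2-SVP in the gas phase. Set against B3LYP-D3(BJ)/def2-SVP, PBE0-D3(BJ)/def2-SVP//B3LYP-D3(BJ)/def2-SVP lowers the barrier, counted from the separated molecules, by 2.3 kcal/mol, both in electronic energy in the gas phase. For the whole step, the calculation has a reaction energy in electronic energy between the separate, relaxed molecules of the two sides at PBE0-D3(BJ)/def2-SVP//B3LYP-D3(BJ)/def2-SVP in the gas phase that comes to -44.2 kcal/mol.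

Two single points remain, and they share a basis set. The climb in the first case is an 18.3 kcal/mol barrier in electronic energy above the separated molecules at M06-2X/def2-TZVP//B3LYP-D3(BJ)/def2-SVP in the gas phase. Set against B3LYP-D3(BJ)/def2-SVP, M06-2X/def2-TZVP//B3LYP-D3(BJ)/def2-SVP raises the barrier, counted from the separated molecules, by 5.3 kcal/mol, both in electronic energy in the gas phase. Ring formation as a whole carries a reaction energy in electronic energy between the separate, relaxed molecules of the two sides at M06-2X/def2-TZVP//B3LYP-D3(BJ)/def2-SVP in the gas phase that comes to -33.3 kcal/mol.

The last climb to read is a 19.2 kcal/mol barrier in electronic energy above the separated molecules at ωB97X-D/def2-TZVP//B3LYP-D3(BJ)/def2-SVP in the gas phase. Set against B3LYP-D3(BJ)/def2-SVP, ωB97X-D/def2-TZVP//B3LYP-D3(BJ)/def2-SVP raises the barrier, counted from the separated molecules, by 6.3 kcal/mol, both in electronic energy in the gas phase. The closing entry for the whole step is a reaction energy in electronic energy between the separate, relaxed molecules of the two sides at ωB97X-D/def2-TZVP//B3LYP-D3(BJ)/def2-SVP in the gas phase that comes to -36.2 kcal/mol.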